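Bonds to make and break in `CO[B:7](OC)[C@H:5]1[CH:8]=[CH:1][CH:9]=[C:2]1c1ccncc1>>CO[B:7](OC)[C@@:2]1(c2ccncc2)[CH:5]=[CH:8][CH:1]=[CH:9]1`: B7-C2 forms, B7-C5 breaks. The step drawn here, read from left to right, is a [1,5]-sigmatropic shift of a boryl group around a cyclopentadiene ring.

Start with the reactant. Its five-membered carbon ring runs C5, C8, C1, C9, C2 and back to C5. C5 is the one saturated ring carbon, and besides its two ring neighbours, C8 and C2, it carries one hydrogen and the boron B7. That makes C5 a stereocentre as drawn, with four different groups on it. B7 is bonded to C5 and to the oxygens of two methoxy groups. The ring's two double bonds are drawn at C1-C8 and C2-C9. C8, C1 and C9 each carry one hydrogen, and C2 carries none. The outside substituent on C2 is a pyridine ring, attached through the carbon opposite the pyridine nitrogen.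

In the product, C2 is the saturated ring carbon: it bears B7 and the pyridine ring, besides its ring neighbours C5 and C9. C5 now bears one hydrogen as its single outside group. C5-C8 rises to a double bond and C9-C1 rises to a double bond, while C2-C9 drops to a single bond and C1-C8 drops to a single bond.

Both barriers are electronic energies in the gas phase, counted from the reactant at its lowest located minimum, on geometries from B3LYP-D3(BJ)/def2-SVP. This step's barrier reads 19.5 kcal/mol at M06-2X/def2-TZVP and 20.2 kcal/mol at ωB97M-V/def2-TZVP, a move by +0.7 kcal/mol. In its class, 61 steps computed alike, the same change comes to +0.7 kcal/mol in the median and to between 0.0 kcal/mol and +1.3 kcal/mol in eight of ten: this step lies inside that span. The barrier at ωB97M-V/def2-TZVP of a next step computed alike is estimated by its barrier at M06-2X/def2-TZVP with the class's median added, give or take 0.7 kcal/mol: it held in eight of ten or more of these steps. With nothing added this step's barriers at M06-2X/def2-TZVP and at ωB97M-V/def2-TZVP lie 0.7 kcal/mol apart; the class's median added gives a sum of 20.2 kcal/mol, 0.0 kcal/mol away: within the allowance. This step is one of the 61 steps counted.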